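`C[CH:4](C)[C:7](=O)[CH:1]=[N+:6]=[N-:8]`

Notes to self, substituents as drawn. C7 is a carbonyl carbon with an unlabelled oxygen. On one side of C7 sits C4, the methine carbon of an isopropyl group, bearing one hydrogen and two methyl groups; on the other side sits C1. C1 bears one hydrogen and the diazo group, N6 and N8, with the formal plus charge on N6 and the formal minus charge on the terminal N8. The reaction as drawn: `C[CH:4](C)[C:7](=O)[CH:1]=[N+:6]=[N-:8]>>C[CH:4](C)[CH:1]=[C:7]=O.[N:6]#[N:8]`.

As drawn, from left to right, this step is a Wolff rearrangement.

The reactant is one neutral molecule, a diazo ketone, open-chain, with no second partner on the left. The two formal charges on N6 and N8 cancel each other. Five bonds between labelled atoms change. C1-N6 breaks, and that detaches N6 and N8 as a molecule of their own, `[N:6]#[N:8]`. N6-N8 is drawn double in the reactant and triple in this product, and neither nitrogen carries a formal charge there. C4-C7 breaks and C4-C1 forms: the isopropyl group stays whole, still with its two methyl groups and its hydrogen on C4, and its point of attachment changes from C7 to C1.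

What is new in the organic product, `C[CH:4](C)[CH:1]=[C:7]=O`, is a ketene unit. C7-C1 rises to a double bond, C7 now bears two double bonds, one to C1 and one to oxygen, and it has no substituent of its own. C1 now bears C4, its hydrogen and that double bond. No bond to hydrogen changes in the drawing, and the carbon-oxygen bond is drawn double on both sides.

Both barriers count from the reactant at its lowest located minimum, at B3LYP-D3(BJ)/def2-SVP, with geometries and harmonic frequencies of that level, as an ideal gas at 298.15 K and 1 atm; in this class one molecule passes through the saddle point.

A Gibbs free energy of activation adds to the electronic barrier the changes in zero-point energy, thermal enthalpy and, times minus the temperature, entropy.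

The barrier goes from 42.4 kcal/mol in electronic energy to 39.2 kcal/mol in free energy: by -3.2 kcal/mol.

By itself the entropy term is -0.3 kcal/mol: on one molecule's way to the saddle point, translation and nearly all rotation stay as they were.

104 reactions counted for the class: a median correction of -4.9 kcal/mol, four in five between -5.6 kcal/mol and -3.6 kcal/mol; here it lies over that range.

Among these reactions a correction of -4.9 kcal/mol brought the electronic barrier to the one in free energy, within a margin of 1.3 kcal/mol, in at least four cases in five.

Here: 42.4 kcal/mol less 4.9 kcal/mol leaves 37.5 kcal/mol, against 39.2 kcal/mol computed: 1.7 kcal/mol apart, outside the margin. On the same geometries the more reliable ωB97M-V/def2-TZVP gives this step an electronic barrier of 33.9 kcal/mol.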